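`C[C:9](=O)[O:7]/[CH:1]=[N:6]/Cc1ccccc1>>C[C:9](=O)[N:6](Cc1ccccc1)[CH:1]=[O:7]`

`CC(C)/[N:6]=[CH:1]/[O:7][C:9](C)=O>>CC(C)[N:6]([C:9](C)=O)[CH:1]=[O:7]`

The pair shown is made of two reactions of a single class: from left to right as drawn, a Mumm rearrangement each time.

One group is swapped between the two: the benzyl member has a benzyl group on N6, where the isopropyl member has an isopropyl group. The benzyl group joins N6 through a methylene carbon that bears a phenyl ring, and the isopropyl group joins it through a carbon that bears two methyl groups. On the left-hand side of each reaction, C1 carries one hydrogen and is bonded to both N6 and O7, and O7 holds the acetyl group through its carbonyl carbon, C9. On the right-hand side, N6 is bonded to three carbons: C1, now a formyl carbon; C9, the carbon of the acetyl group; and the carbon of the swapped group. In both members N6-C9 is the new bond and O7-C9 is lost. C1-O7 rises to a double bond, and C1-N6 drops to a single bond. The swapped group sits directly on N6 on both sides, so it stands on an atom whose bonds change, and it is next to C1 on both sides and next to C9 on the right-hand side.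

The reaction energies compared come from the single level B3LYP-D3(BJ)/def2-SVP, for the gas phase; a reaction energy is, for both members, the difference between the reactant and the product, each at its lowest located minimum, left-hand side subtracted from right-hand side; the same structures, optimised at B3LYP-D3(BJ)/def2-SVP, are used for both kinds of energy, and the harmonic frequencies come from that level; lower means further towards the negative; at 1.0 kcal/mol or less apart, two reaction energies are too close to call; free energy is meant at 298.15 K, with each molecule as an ideal gas at 1 atm.

In electronic energy the benzyl member shows a reaction energy of -19.7 kcal/mol, the isopropyl member one of -16.6 kcal/mol; the benzyl member's reaction energy is the lower of the two, by 3.1 kcal/mol.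

In free energy the reaction energy of the benzyl member is -17.5 kcal/mol and that of the isopropyl member -14.5 kcal/mol, so that the benzyl member lies 3.0 kcal/mol lower.

The isopropyl member's reaction energy less the benzyl member's equals the energy of an exchange on paper, in which the isopropyl member's reaction runs forwards and the benzyl member's backwards.

The shifts from electronic energy to free energy are +2.2 kcal/mol (the benzyl member) and +2.1 kcal/mol (the isopropyl member): the difference goes from +3.1 kcal/mol to +3.0 kcal/mol, a change of 0.1 kcal/mol.

In this class, where 136 pairs of 109 reactions are counted, this change of the kind of energy shifts a reaction energy by 1.6 kcal/mol and the difference within a pair by 0.6 kcal/mol, median sizes; in eight pairs out of ten the difference changes by at most 1.0 kcal/mol; 96 pairs can be ranked in electronic energy, and in free energy the ranking is unchanged in 91, reversed in none and lost, as too close, in 5; this pair was itself counted.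

If a further pair from the class is to be judged, the difference in free energy can be put equal to the one in electronic energy, a rule that is off by 1.0 kcal/mol or less eight times out of ten; the lower member stays the lower in 91 of 96 pairs that can be ranked; the 0.6 kcal/mol of a difference compares with 1.6 kcal/mol for a reaction energy on its own: at least double; the 1.0 kcal/mol reflects how the differences scatter, not how accurate the harmonic treatment is.

This pair's own difference changes by 0.1 kcal/mol between the two settings, within the rule's 1.0 kcal/mol; in electronic energy as in free energy, the lower reaction energy belongs to the benzyl member.

How often such an estimate holds was counted on some computed cases of the class; for further cases it may hold less often.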